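Start with the two partners and what hangs on each reacting atom. The first is `C[C:9]#[N+:3][CH2-:1]`: a three-atom chain with N3 in the middle, carrying a formal positive charge. C9 is triple-bonded to N3 and bears a methyl group. C1 is a methylene end with a formal negative charge and only its two hydrogens. The second is `COC(OC)/[CH:8]=[CH:2]/C`, with a trans double bond between C8 and C2. C2 bears a methyl group, while C8 bears the dimethoxymethyl group, so two methoxy oxygens stand one carbon out from C8.

Each end of the chain must bond to one alkene carbon, and there are two ways to pair them. Path 1 joins C9 to C2 and C1 to C8: `C[C:9]#[N+:3][CH2-:1].COC(OC)/[CH:8]=[CH:2]/C>>COC(OC)[C@@H:8]1[CH2:1][N:3]=[C:9](C)[C@H:2]1C`. Path 2 joins C9 to C8 and C1 to C2: `C[C:9]#[N+:3][CH2-:1].COC(OC)/[CH:8]=[CH:2]/C>>COC(OC)[C@@H:8]1[C:9](C)=[N:3][CH2:1][C@H:2]1C`. Two bonds form on each path, the alkene double bond drops to a single bond, and the C9-N3 triple bond drops to a double bond. Either way the product has a five-membered ring holding one nitrogen. In `COC(OC)[C@@H]1CN=C(C)[C@H]1C` the acetal-bearing carbon is bonded to the ring methylene, and in `COC(OC)[C@@H]1C(C)=NC[C@H]1C` it is bonded to the carbon of the carbon-nitrogen double bond.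

The forecaster argued that C1 would be the nucleophilic end of the dipole and C9 the electrophilic end, which is probably mistaken, as the nucleophilic end of a simple nitrile ylide is usually the nitrile carbon, here C9. It reasoned that the acetal oxygens would make C8 the more electron-poor alkene carbon, probably wrongly, as their pull should leave the far carbon, C2, the poorer one. The forecaster thought that the methyl group would leave C2 slightly electron-rich, which is probably also mistaken, as a methyl group pushes π density toward the far carbon, here C8. It concluded that the polarity match would pair C1 with C8 and C9 with C2. The forecaster argued that the acetal on C8 and the methyl on C9 would get in each other's way at their shared forming bond on path 2. The forecaster expected that path 1 would have the lower barrier. It reasoned that the margin would be modest since the polarization of this alkene should be weak.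

Energies are given in electronic energy at ωB97M-V/def2-TZVP//B3LYP-D3(BJ)/def2-SVP in the gas phase and a barrier is counted from the separated molecules, unless something else is named. The blind forecast that path 1 would have the lower barrier does not hold: the barrier in electronic energy above the separated molecules at ωB97M-V/def2-TZVP//B3LYP-D3(BJ)/def2-SVP in the gas phase on path 1, 6.6 kcal/mol, is higher than that on path 2, 5.1 kcal/mol. As for the size of the gap, the blind forecast of 2.5 kcal/mol for the gap by which path 1 would lie below the other, both barriers taken in electronic energy above the separated molecules at ωB97M-V/def2-TZVP//B3LYP-D3(BJ)/def2-SVP in the gas phase, came out 4.0 kcal/mol too large.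

At the fork, path 2 is favoured over path 1, of the paths computed: the barrier in electronic energy above the separated molecules at ωB97M-V/def2-TZVP//B3LYP-D3(BJ)/def2-SVP in the gas phase of path 2 lies 1.5 kcal/mol below that of path 1.

Next, what do the two saddle points look like? By bond order is meant the Wiberg bond order in the IAO basis, at B3LYP-D3(BJ)/def2-SVP. For the forming bonds of path 1, C9-C2 stands at 24% of its change in bond order at the transition state of path 1, and C1-C8 stands at 22% of its change in bond order. Put as a relation between the two bonds, at the transition state of path 1, C9-C2 and C1-C8 are about equally far along. Now the same two questions for the other pairing: C9-C8 stands at 22% of its change in bond order at the transition state of path 2, and C1-C2 stands at 23% of its change in bond order. Here too, C1-C2 and C9-C8 are about equally far along at the transition state of path 2. On position along the reaction coordinate, the transition state is early in both paths. Setting the two saddle points side by side, the two paths are about the same in the mean share of their change in bond order that the two forming bonds have made and the synchronicity, all at the transition state.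

Then the far end of each path, the two ring products: the reaction energy in electronic energy between the separate, relaxed molecules of the two sides at ωB97M-V/def2-TZVP//B3LYP-D3(BJ)/def2-SVP in the gas phase on path 1, -80.4 kcal/mol, and that on path 2, -79.6 kcal/mol, are about the same.

A second pair of barriers to keep in these notes: the barrier in electronic energy above the separated molecules at B3LYP-D3(BJ)/def2-SVP in the gas phase on path 2, 1.5 kcal/mol, is lower than that on path 1, 3.2 kcal/mol.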